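How does this reaction, `CO[C@H:3]([CH:2]=[CH2:1])[CH2:6][C:7](c1ccccc1)=[CH2:9]>>CO/[CH:3]=[CH:2]\[CH2:1][CH2:9][C:7](c1ccccc1)=[CH2:6]`, change its bonds, and how high is its barrier?

One bond has to be made, C1-C9, and one has to be broken, C3-C6. As drawn, from left to right, this step is a Cope rearrangement.

Take the reactant along its carbon chain. It is an open-chain molecule, and the six labelled carbons run in the order C1, C2, C3, C6, C7, C9. C1 is a methylene end, double-bonded to C2, which carries one hydrogen. C3 is the stereocentre of the molecule: it bears a hydrogen and a methoxy group, and it links C2 to C6. C6 is a methylene group between C3 and C7. C7 bears a phenyl group and closes the chain through its double bond to the methylene end C9.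

The two ends of this chain meet: C1-C9 forms. The middle bond of the chain, C3-C6, breaks. The double bonds move with them. C1-C2 drops to a single bond and C2-C3 rises to a double bond. On the other side, C7-C9 drops to a single bond and C6-C7 rises to a double bond. At the saddle point the reacting atoms form a ring of six atoms, in a boat shape.

The product is again open-chain, and its new link is a two-carbon stretch of C1 and C9, both now methylene groups, between C2 and C7. C3 now bears the methoxy group and one hydrogen on its double bond to C2, with the methoxy group and C1 drawn cis across that bond, and it is a stereocentre no longer. C7 keeps its phenyl group and now carries C6 as its methylene end.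

Counted from the reactant at its lowest located minimum: electronic energies, gas phase, geometries from B3LYP-D3(BJ)/def2-SVP throughout. 36.9 kcal/mol at B3LYP-D3(BJ)/def2-SVP, 36.8 kcal/mol at B3LYP-D3(BJ)/def2-TZVP: this step's barrier moves by -0.1 kcal/mol between the two. For that change the class's median is -0.3 kcal/mol over 506 steps computed alike; eight of ten lie between -1.0 kcal/mol and +0.7 kcal/mol; this step lies inside that span. The class's median move, -0.3 kcal/mol, is small: what counts on a next step of this class computed alike is the allowance: the barrier at B3LYP-D3(BJ)/def2-SVP with the median added came within 1.0 kcal/mol of the barrier at B3LYP-D3(BJ)/def2-TZVP in eight of ten or more of these steps. This step's own sum, 36.6 kcal/mol, misses its barrier at B3LYP-D3(BJ)/def2-TZVP by 0.2 kcal/mol: within the allowance. On the same geometries the more reliable ωB97M-V/def2-TZVP gives this step a barrier of 45.2 kcal/mol.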